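`[CH2:5]=[N+:3]=[N-:9].C/[CH:6]=[CH:7]/C>>C[C@H:6]1[CH2:5][N:3]=[N:9][C@@H:7]1C`

`[CH2:5]=[N+:3]=[N-:9].CS(=O)(=O)/[CH:7]=[CH:6]/C>>CS(=O)(=O)[C@@H:7]1[N:9]=[N:3][CH2:5][C@H:6]1C`

The two reactions drawn here belong to one class: read from left to right, each is a 1,3-dipolar cycloaddition of a diazo compound to an alkene.

A single group separates the two reactions: on C7 of the alkene, the methyl member carries a methyl group and the methylsulfonyl member carries a methylsulfonyl group, attached through its sulfur. The rest of the drawn reactants is shared. Both reactions start from diazomethane, in which C5 is the methylene carbon, N3 the central nitrogen with a formal positive charge and N9 the terminal nitrogen with a formal negative charge. The alkene partner has its double bond between C6 and C7, and C6 bears a methyl group in both members; the two substituents on C6 and C7 stand trans across that double bond. Two bonds form, C5-C6 and N9-C7, and no drawn bond breaks outright. C6-C7 drops to a single bond, and so does C5-N3. The varied group stands directly on a reacting atom: C7 is the carbon that receives N9. Each product is a neutral ring of five atoms, running C5, N3, N9, C7, C6, with a double bond between N3 and N9. In that ring C6 keeps its methyl group and C7 keeps the group that names the member.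

The geometries come from B3LYP-D3(BJ)/def2-SVP for both levels; no lower barrier is named where the two lie within 1.0 kcal/mol; the kind of energy and the medium stay the same throughout: electronic energy, in the gas phase; for either member a barrier is the height above the separated molecules.

The methyl member's barrier stands at 15.4 kcal/mol and the methylsulfonyl member's at 8.1 kcal/mol at B3LYP-D3(BJ)/def2-SVP: the two lie 7.3 kcal/mol apart, and the methylsulfonyl member has the lower barrier.

At ωB97M-V/def2-TZVP the calculation gives 19.0 kcal/mol for the methyl member and 12.6 kcal/mol for the methylsulfonyl member; between the two lies a gap of 6.4 kcal/mol, the methylsulfonyl member being the lower.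

The barriers move by +3.6 kcal/mol for the methyl member and by +4.5 kcal/mol for the methylsulfonyl member between B3LYP-D3(BJ)/def2-SVP and ωB97M-V/def2-TZVP: the gap (the methylsulfonyl member's barrier less the methyl member's) goes from -7.3 kcal/mol to -6.4 kcal/mol and so moves by 0.9 kcal/mol.

Taking the counted pairs of the class together, 122 pairs of 139 reactions, a gap moves by 0.3 kcal/mol in the median where a barrier moves by 3.6 kcal/mol (sizes alone), and by 0.6 kcal/mol or less in eight pairs of ten; counted over the 102 pairs whose gap is called at B3LYP-D3(BJ)/def2-SVP: the same order at ωB97M-V/def2-TZVP in 99, the other order in none, too close to call in 3; the count holds this pair too.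

When a further pair of the class is taken up, the gap at ωB97M-V/def2-TZVP is usually found within 0.6 kcal/mol of the gap at B3LYP-D3(BJ)/def2-SVP; against a gap's 0.3 kcal/mol, a barrier's own median move is 3.6 kcal/mol: twice as much or more; how true either level is lies outside these numbers.

This pair's gap moves by 0.9 kcal/mol, beyond the 0.6 kcal/mol that eight of ten keep; the pair's order holds: the methylsulfonyl member has the lower barrier at B3LYP-D3(BJ)/def2-SVP and at ωB97M-V/def2-TZVP.

How often such an estimate holds was counted on some computed cases of the class; for further cases it may hold less often.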